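`CC(=O)OC[C@:5]1(C(F)(F)F)[CH2:7][C:1](=O)[O:8]1>>CC(=O)OC[C:5](C(F)(F)F)=[O:8].O=[C:1]=[CH2:7]`

`O=[C:1]1[CH2:7][C@@:5](c2cccc(Cl)c2)(C(F)(F)F)[O:8]1>>O=[C:1]=[CH2:7].FC(F)(F)[C:5](c1cccc(Cl)c1)=[O:8]`

As drawn, from left to right, either reaction is a [2+2] cycloreversion of a beta-lactone to a ketene and a carbonyl compound.

Each reactant is a beta-lactone, a four-membered ring that holds one ester linkage. The ring is the same in the acetoxymethyl member and the 3-chlorophenyl member: the carbonyl carbon C1 is bonded to the methylene carbon C7 and to the ring oxygen O8, and the quaternary carbon C5 closes the ring through its bonds to C7 and O8. C5 is a stereocentre and carries a trifluoromethyl group in both members. Two ring bonds break in each reaction, C7-C5 and O8-C1, and no bond forms between atoms that were unconnected. C7-C1 rises to a double bond. C5-O8 rises to a double bond. The one group that is changed is the remaining substituent on C5. In the acetoxymethyl member, C5 bears a methylene group whose oxygen carries an acetyl group. In the 3-chlorophenyl member, C5 bears a benzene ring joined directly to it, with a chlorine atom at the meta position to that link. C5 is one end of the breaking bond C7-C5, and the changed group sits directly on it. C1 and C7 leave as ketene, with the carbonyl oxygen of C1 still attached, in both reactions. C5 and O8 become the carbonyl group of a trifluoromethyl ketone, which keeps the changed group as its other substituent.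

One set of geometries, from B3LYP-D3(BJ)/def2-SVP, serves both kinds of energy, and the harmonic frequencies come from there too; the level B3LYP-D3(BJ)/def2-SVP and the gas phase hold for every barrier here; a gap is called only where it is larger than 1.0 kcal/mol; either member's barrier starts from the reactant at its lowest located minimum; for the free energies every molecule counts as an ideal gas at 1 atm and 298.15 K. The acetoxymethyl member's barrier stands at 54.5 kcal/mol and the 3-chlorophenyl member's at 53.1 kcal/mol in electronic energy; the gap is 1.4 kcal/mol, and the lower barrier is the 3-chlorophenyl member's. The acetoxymethyl member comes to a barrier of 51.0 kcal/mol in free energy, the 3-chlorophenyl member to one of 49.9 kcal/mol: the 3-chlorophenyl member has the lower one, by 1.1 kcal/mol. Going from electronic energy to free energy, the barrier of the acetoxymethyl member moves by -3.5 kcal/mol, that of the 3-chlorophenyl member by -3.2 kcal/mol; the gap, the 3-chlorophenyl member's barrier less the acetoxymethyl member's, goes from -1.4 kcal/mol to -1.1 kcal/mol: a move of 0.3 kcal/mol. With 170 pairs of 138 reactions of this class counted, a gap moves by 0.5 kcal/mol in the median where a barrier moves by 3.4 kcal/mol (sizes alone), and by 0.8 kcal/mol or less in eight pairs of ten; counted over the 129 pairs whose gap is called in electronic energy: the same order in free energy in 115, the other order in none, too close to call in 14; this pair is one of those counted. When a further pair of the class is taken up, the gap in electronic energy carries over to free energy as it is, within 0.8 kcal/mol in eight cases of ten; against a gap's 0.5 kcal/mol, a barrier's own median move is 3.4 kcal/mol: twice as much or more; these numbers are on the change of the kind of energy alone, not on how true the harmonic treatment is. Here the gap moves by 0.3 kcal/mol and so lies within the 0.8 kcal/mol that eight of ten keep; and the order stands: the lower barrier is the 3-chlorophenyl member's in electronic energy and in free energy.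

How often such an estimate holds was counted on some computed cases of the class; for further cases it may hold less often.

With the geometries unchanged, a better level, ωB97M-V/def2-TZVP, gives electronic barriers of 54.3 kcal/mol for the acetoxymethyl member and 58.2 kcal/mol for the 3-chlorophenyl member. By those values the acetoxymethyl member has the lower barrier, the reverse of the order found above. In free energy, by the same corrections as above, they become 50.8 kcal/mol for the acetoxymethyl member and 55.0 kcal/mol for the 3-chlorophenyl member, so there the acetoxymethyl member has the lower barrier, the reverse of the order found above.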